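When one methylene carbon is shared between a carboxylate oxygen and a bromine, how long are those two bonds, and how large is the barrier?

Here is the reaction as drawn: `c1c(ccc(c1)N/C(NCC1CCCCC1)=N\C[C:1]([O-:7])=O)C#N.c1c([CH2:5][Br:2])ccc(F)c1>>N(/C(NCC1CCCCC1)=N\C[C:1](=O)[O:7][CH2:5]c1ccc(cc1)F)c1ccc(cc1)C#N.[Br-:2]`

In kind, the step is a halide displacement at carbon by a carboxylate.

Two bonds change in the drawing: O7-C5 forms and C5-Br2 breaks. C5 is a methylene carbon that bears the bromine and the fluorinated ring. O7 is one of the two oxygens of the carboxylate, bonded to C1, and the substrate carries its negative charge there. The rest of the substrate, with its cyano-bearing ring and its cyclohexane ring, holds no bond that the drawing changes.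

That leaves some plain questions. How long are the two bonds at the saddle point? How much bond is there in each? What is C1-O7 like there? Does charge pass between the partners, and in which direction?

The optimised reactant has C5-Br2 at 1.96 Å at the reactant end of the path, and the product has an O7-C5 distance of 1.45 Å at the product end of the path. Set beside those two pictures, the transition state shows 2.02 Å for O7-C5 and 2.48 Å for C5-Br2 at the transition state. Its geometry also includes O7-C5-Br2 at 164° in the transition structure.

Lengths give only part of the answer, so bond orders come next. Here, GFN2-xTB yielded the Wiberg bond orders and the charges. The calculation puts O7-C5 with a bond order of 0.30 in the transition state and C5-Br2 with a bond order of 0.49. The carboxylate bond to the reacting oxygen appears as C1-O7 with a bond order of 1.44.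

Which partner gives electrons? The substrate has given up charge at the transition state, and the fluorobenzyl bromide has taken up charge at the saddle point.

Now the cost of reaching that structure. The source of energies and coordinates is OrbMol v2, which is a neural network potential. For the energies, gas-phase electronic energy is meant, counted from the partners' complex, save where noted. For this step the calculation shows a 19.8 kcal/mol barrier. One starting conformer underlies the barrier. The potential was fitted to ωB97M-V in def2-TZVPD.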